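What can someone who reads only the structures of this step say about its barrier and its transition state, and how close does that come to the calculation?

Let us begin with what the forecaster could see, and what not. The forecaster had the structures, the bonds that change, the level and the medium; no number from the calculation was in view, neither an energy nor a length. The step as drawn is `Clc1ccccc1[C@H:2]([CH:5]=[CH2:4])[O:3][C:1](C(Cl)(Cl)Cl)=[NH:9]>>Clc1ccccc1/[CH:2]=[CH:5]\[CH2:4][NH:9][C:1](C(Cl)(Cl)Cl)=[O:3]`.

As drawn, from left to right, this step is a [3,3]-sigmatropic rearrangement of an allylic imidate to an amide (the Overman type).

Read the drawing atom by atom. C2 carries the chlorophenyl ring and is joined to C5, which has a double bond to C4. O3 links C2 to C1, and C1 bears the trichloromethyl group and a double bond to N9. N9-C4 forms and O3-C2 breaks. C5-C4 drops to a single bond and C2-C5 rises to a double bond. N9-C1 drops to a single bond and C1-O3 rises to a double bond. The atoms N9, C1, O3, C2, C5 and C4 make up the ring of six atoms at the transition state, in the chair shape.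

Now the reasoning from those structures. The forecaster reasoned that the aryl group on C2 would stabilize positive charge developing there as O3-C2 lengthened. It reasoned that the trichloromethyl group on C1 would make N9 a somewhat weaker nucleophile. The forecaster argued that turning an imidate into an amide would make the step markedly exothermic. The forecaster concluded that the transition state should be early, displaced toward the reactant. It expected O3-C2 to be clearly stretched and N9-C4 to be fairly long. The forecaster also guessed a value for the barrier from the same considerations.

Take the lengths one bond at a time. For the bond that goes, the calculation has O3-C2 at 1.44 Å at the reactant end of the path and O3-C2 at 2.01 Å at the transition state. The forecast of 2.05 Å for O3-C2 is 0.04 Å longer than the calculated value and counts as a hit.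

For the new bond, the optimised structures have N9-C4 at 1.45 Å at the product end of the path and N9-C4 at 2.33 Å at the transition state. The forecast of 2.25 Å for N9-C4 is 0.08 Å shorter than the calculated value and counts as a hit.

The transition state is a true saddle point, with a single imaginary frequency of 321i cm-1. O3-C2 makes up 51% of the stretching of the two forming and breaking bonds in the imaginary mode, and N9-C4 makes up 49% of the stretching of the two forming and breaking bonds in the imaginary mode.

How far has each bond come? By bond order is meant the Wiberg bond order in the IAO basis, by charge the IAO charge, at B3LYP-D3(BJ)/def2-SVP. At the transition state the calculation has a bond order of 0.22 for N9-C4 at the transition state and a bond order of 0.34 for O3-C2. Around the ring there stand a bond order of 1.38 for C1-O3 and a bond order of 1.31 for C2-C5. The remaining two bonds show a bond order of 1.59 for N9-C1 and a bond order of 1.61 for C5-C4. As progress, N9-C4 has made 22% of its change in bond order, and O3-C2 has made 61% of its change in bond order. On average the two forming and breaking bonds stand at 42% of their change in bond order. The blind forecast that the transition state would be early does not hold: the transition state is central. Along the path the bonds change in one stage, and along the path N9-C4 lags behind O3-C2.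

That leaves the energies. What follows is free energy (low modes after Grimme, 1 atm) at ωB97M-V/def2-TZVP on geometries from B3LYP-D3(BJ)/def2-SVP in the gas phase wherever nothing else is named, with each barrier counted from the minimum at the reactant end of the path. Across the whole step the calculation has a reaction energy in free energy (low modes after Grimme, 1 atm) between the minima at the two ends of the path at ωB97M-V/def2-TZVP//B3LYP-D3(BJ)/def2-SVP in the gas phase that comes to -17.5 kcal/mol.

For the climb itself, several functionals can be set side by side. With the saddle point and the minima on both sides kept as optimised at B3LYP-D3(BJ)/def2-SVP, the barrier in free energy (low modes after Grimme, 1 atm) above the minimum at the reactant end of the path in the gas phase comes to 29.0 kcal/mol at B3LYP-D3(BJ)/def2-SVP, 28.2 kcal/mol at B3LYP-D3(BJ)/def2-TZVP, 38.1 kcal/mol at M06-2X/def2-TZVP, 35.2 kcal/mol at ωB97X-D/6-311+G(d,p) and 36.9 kcal/mol at ωB97M-V/def2-TZVP. The blind forecast of 27.0 kcal/mol for the barrier in free energy (low modes after Grimme, 1 atm) above the minimum at the reactant end of the path at ωB97M-V/def2-TZVP//B3LYP-D3(BJ)/def2-SVP in the gas phase lies 9.9 kcal/mol under the calculated value.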